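I begin with the groups beside the moving bond of `c1(O)cc[c:9](cc1)-[n:4]1c(-c2ccccc2)c([n:5][c:2]1-[c:3]1[c:6]([Cl:7])cc(c[cH:1]1)O)-c1ccc(O)cc1`, molecule A. Around C3-C2 of molecule A, C1 bears a hydrogen, C6 bears a chlorine, N5 is bare and N4 bears an aryl ring. The partner ring is five-membered and holds two nitrogens. The chlorine-bearing ring also carries a hydroxy group. Then I turn to `c1c[cH:15][c:13](-[c:10]2[c:11](-[c:14]3[c:19](ccc[cH:12]3)[Cl:20])[n:18]nc([c:16]2C#N)O)c(Cl)c1`, molecule B. Around C14-C11 of molecule B, C19 bears a chlorine, C12 bears a hydrogen, C10 bears an aryl ring and N18 is bare. Here the partner ring is six-membered, and its two nitrogens are bonded to each other. I see one pattern twice: a benzene ring with one chlorine, joined to a ring with a bare nitrogen and an aryl-bearing neighbour. One thing differs at the bond. The aryl ring sits on a nitrogen in molecule A and on a carbon in molecule B. The partner rings differ in size too. Each shows a rotation about the bond between two aromatic rings, through the plane. I take all my numbers from one source. Both energies and geometries are those of OrbMol v2 (a neural network potential). I walk through molecule A first. In the flat form of molecule A C6 lines up with N5, and C1 with N4. The twist of one ring against the other of molecule A reads 3° in the transition state, against about 65° at the start and about 80° at the end. The torsion angle C6-C3-C2-N4 of molecule A is 177° at the saddle. Now I check each edge of the passage. On the edge where C6 of molecule A faces N5, the closest contact at the transition state is Cl7···N5 at 2.88 Å. I note that C9 is the first atom of the aryl ring on N4. On the edge where C1 of molecule A faces N4, the closest contact at the transition state is H1···C9 at 2.25 Å. Next I look at the bond and its angle. The angle C1-C3-C2 of molecule A moves from 119° through 122° at the saddle point to 121°. C3-C2 of molecule A keeps the value 1.48 Å from start to end. I want to be clear about the standard behind the energies. The potential approximates ωB97M-V in def2-TZVPD. I fix my scale before I read anything. Gas-phase electronic energy is meant, counted from the first minimum. For the climb I read an 8.4 kcal/mol barrier for molecule A. A single starting conformer stands behind each barrier. The end minus the start of molecule A is 0.8 kcal/mol, too little to call one the lower. I repeat the walk for the other drawing. At the transition state C19 of molecule B faces N18 and C12 faces C10. The twist of one ring against the other of molecule B goes from about 80° at the start to 0° in the transition structure and to about 60° at the end. The torsion angle C19-C14-C11-C10 of molecule B measures 180° at the saddle point. I go to the edges again. On the edge where C19 of molecule B faces N18, the closest contact at the transition state is Cl20···N18 at 2.80 Å. I note that C13 is the first atom of the aryl ring on C10. At the transition state, where C12 of molecule B meets C10, H12···C13 is down to 2.15 Å. The angle C12-C14-C11 of molecule B keeps the value 120° from start to end. A turn about C10-C13 of molecule B comes with the motion. The same scale gives a barrier of 13.5 kcal/mol for molecule B. End minus start of molecule B is 0.9 kcal/mol, too little to call one the lower. Each molecule has a single computed saddle point here, and others may exist. I set the two climbs side by side. From molecule A to molecule B the barrier goes up by 5.1 kcal/mol. I look past the moving bond now. Molecule B carries a nitrile group, and its aryl ring on C10 bears a chlorine. The molecules differ in more than the groups beside the axis.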